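`Fc1ccc([C:1]2=[C:8](Cl)[C:2](=[O:10])[C:7](=[O:3])[O:5]2)cc1>>[O+:3]#[C-:7].Fc1ccc([C:1](=[O:5])[C:8](Cl)=[C:2]=[O:10])cc1`

`CO[C:1]1=[C:8](Cl)[C:2](=[O:10])[C:7](=[O:3])[O:5]1>>CO[C:1]([C:8](Cl)=[C:2]=[O:10])=[O:5].[C-:7]#[O+:3]`

As drawn, from left to right, either reaction is a loss of carbon monoxide from a furan-2,3-dione to an alpha-oxoketene.

What stays the same in both reactions: the core and the bonds that change. Each reactant is built on a five-membered ring holding one oxygen. Going round it: O5, C1, C8, C2, C7, back to O5. C1 and C8 share the ring's double bond, and C8 carries the chlorine. C2 is a ketone carbon with O10 on it, and C7 is a carbonyl carbon with O3 on it, joined to the ring oxygen O5.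

Two bonds break in each reaction, O5-C7 and C7-C2, and no new bond between separate atoms forms. Both broken bonds end at C7, which leaves with O3 as carbon monoxide, and the ring is open. In the remaining chain, O5-C1 rises to a double bond, C8-C1 drops to a single bond, and C2-C8 rises to a double bond; in the carbon monoxide, C7-O3 rises to a triple bond.

One group is changed, the one on C1. The 4-fluorophenyl member has an aryl ring bonded there through carbon, with fluorine para to that link. The methoxy member has an oxygen bonded there, carrying a methyl. C1 is in neither breaking bond, but it is bonded to O5, the atom that loses its bond to C7: the group sits next to a reacting atom.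

Besides carbon monoxide, each member gives an open chain: C1 as a carbonyl carbon holding O5, then C8 with its chlorine, then C2 as the ketene carbon holding O10. The 4-fluorophenyl member's chain is an aryl ketone at that end, the methoxy member's a methyl ester.

One set of geometries, from B3LYP-D3(BJ)/def2-SVP, serves both levels; all barriers here are electronic energies in the gas phase; two barriers that lie 1.0 kcal/mol or less apart count as too close to call; the two barriers have the same kind of zero: the reactant at its lowest located minimum.

The 4-fluorophenyl member comes to a barrier of 35.4 kcal/mol at B3LYP-D3(BJ)/def2-SVP, the methoxy member to one of 20.2 kcal/mol; the methoxy member's is the lower by 15.2 kcal/mol.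

The 4-fluorophenyl member's barrier stands at 33.0 kcal/mol and the methoxy member's at 19.5 kcal/mol at ωB97M-V/def2-TZVP; between the two lies a gap of 13.5 kcal/mol, the methoxy member being the lower.

With the change of level the 4-fluorophenyl member's barrier moves by -2.4 kcal/mol and the methoxy member's by -0.7 kcal/mol; with its sign, as the methoxy member's barrier less the 4-fluorophenyl member's, the gap reads -15.2 kcal/mol and then -13.5 kcal/mol: a move of 1.7 kcal/mol.

Across 345 counted pairs of 238 reactions in this class, a gap moves by 0.5 kcal/mol in the median where a barrier moves by 0.7 kcal/mol (sizes alone), and by 1.9 kcal/mol or less in eight pairs of ten; where the gap is called at B3LYP-D3(BJ)/def2-SVP, in 196 pairs, the order holds at ωB97M-V/def2-TZVP in 171, turns in 2 and is too close to call in 23; this pair is one of those counted.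

If a further pair of this class is in question, the gap at ωB97M-V/def2-TZVP is usually found within 1.9 kcal/mol of the gap at B3LYP-D3(BJ)/def2-SVP; a single barrier moves further, though by less than twice as much: 0.7 kcal/mol in the median against 0.5 kcal/mol; the 1.9 kcal/mol comes from the spread of the gaps' moves and says nothing of the error of either level.

Here the gap moves by 1.7 kcal/mol, which is within the allowance of 1.9 kcal/mol; the methoxy member has the lower barrier at B3LYP-D3(BJ)/def2-SVP and at ωB97M-V/def2-TZVP alike: the order holds.

How often such an estimate holds was counted on some computed cases of the class; for further cases it may hold less often.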